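`CCC[C:3]#[N+:2][S-:1].c1coc([CH:9]=[O:4])n1`

A propyl chain sits on C3, and C3 carries a triple bond to N2. N2 bears the formal positive charge and is bonded to S1, which bears the formal negative charge and has no other neighbour. C3, N2 and S1 thus make a chain of three atoms, with the propyl chain at one end and a bare sulfur at the other. In the second molecule, C9 holds one hydrogen, a double bond to O4 and an oxazole ring, joined through the ring carbon that lies between the ring oxygen and the ring nitrogen. O4 has no other neighbour. The reaction as drawn is `CCC[C:3]#[N+:2][S-:1].c1coc([CH:9]=[O:4])n1>>CCC[C:3]1=[N:2][S:1][O:4][C@@H:9]1c1ncco1`. Two bonds form, C3-C9 and S1-O4, so the atoms C3, N2, S1, O4 and C9 close a ring. The product holds this new five-membered ring beside the oxazole ring, and the oxazole ring is drawn unchanged. C3-N2 is drawn double on the right, and C9-O4 drops to a single bond. C9 now carries a drawn configuration.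

The step drawn here, read from left to right, is a 1,3-dipolar cycloaddition of a nitrile sulfide to a carbonyl group. This way round is one of two ways in which these two partners could add; calculation alone does not settle which way such partners take in an experiment.

A drawing carries atoms and bonds and no energies, and a sceptic accepts a number only once its terms are stated. Those terms come first: unless something else is named, barriers are counted from the complex of the two partners and given in electronic energy, in the gas phase, at B3LYP-D3(BJ)/def2-SVP. Bond orders are Wiberg bond orders in the IAO basis and charges are IAO charges.

How far apart do C3 and C9 stand, and S1 and O4, at the point nearest the reactant end? 2% of the way along the stretch of the path in which the bonds change, the electronic energy at B3LYP-D3(BJ)/def2-SVP in the gas phase lies 7.4 kcal/mol above the complex of the two partners; C3-C9 measures 2.61 Å (bond order 0.05), S1-O4 measures 2.79 Å (0.06).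

Where on that stretch does the transition state lie? The transition state lies at 52% of the stretch of the path in which the bonds change. And how high is that saddle point? The calculation finds a barrier of 19.5 kcal/mol at B3LYP-D3(BJ)/def2-SVP in the gas phase, in electronic energy, above the complex of the two partners. Beside it stands a barrier of 21.0 kcal/mol at ωB97M-V/def2-TZVP//B3LYP-D3(BJ)/def2-SVP in the gas phase, in electronic energy, above the complex of the two partners.

How far have the bond changes come at that saddle point? Judged by how far the bond changes have come at the transition state, 42% on average (under 40% early, over 60% late), the transition state is central; the per cent of the stretch says where it lies on the way, which is another measure. The path runs in one stage.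

What do C3-C9 and S1-O4 show on the descent from the saddle point? 96% of the way along the stretch of the path in which the bonds change, the electronic energy at B3LYP-D3(BJ)/def2-SVP in the gas phase lies 1.8 kcal/mol above the complex of the two partners; C3-C9 measures 1.56 Å (bond order 0.91), S1-O4 measures 1.92 Å (0.74). The path goes on beyond the point at 96% of that stretch: the energy there is still 5.9 kcal/mol above the minimum at the product end of the path. The calculation closes the step with a -4.1 kcal/mol reaction energy at B3LYP-D3(BJ)/def2-SVP in the gas phase, in electronic energy, between the minima at the two ends of the path. This step's reaction energy is better taken from ωB97M-V/def2-TZVP, which on the same geometries gives -17.6 kcal/mol.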